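Start with what hangs on the reacting atoms in the starting material, `C/[N:9]=[C:6](\c1ccc(OC(F)(F)F)cc1)[N:4]=[N+:2]=[N-:3]`. N9 carries a methyl group and is joined by a double bond to C6. C6 holds three things: N9, the azide group through N4, and a benzene ring. That benzene ring has a trifluoromethoxy group in the para position, on the ring carbon opposite the one bonded to C6. The azide group is a chain of three nitrogens. N4 is bonded to C6, N2 stands in the middle with the formal positive charge, and N3 is the end atom with the formal negative charge. Two nitrogens thus stand at the ends of this part of the molecule: N9, with its methyl group, and N3, at the tip of the azide group.

The whole change is `C/[N:9]=[C:6](\c1ccc(OC(F)(F)F)cc1)[N:4]=[N+:2]=[N-:3]>>C[n:9]1[c:6](-c2ccc(OC(F)(F)F)cc2)[n:4][n:2][n:3]1`. It happens within one molecule, and every atom of the starting material is still present in the product. The new N9-N3 bond forms and closes a ring. In the same step, with the product written in alternating bonds, N9-C6 and N4-N2 drop to single bonds and C6-N4 rises to a double bond.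

The product is `C[n:9]1[n:3][n:2][n:4][c:6]1-c1ccc(OC(F)(F)F)cc1`. It contains a ring of five atoms, four nitrogens and one carbon. Going round this ring from C6, the atoms run N4, N2, N3, N9 and back to C6. The methyl group ends up on N9, now a ring nitrogen next to C6. The benzene ring stays on C6, the one carbon of the new ring, and its trifluoromethoxy group stays in the para position.

32 reactions that we have computed ourselves make up a card of this reaction's class: each, as drawn, an azide-tetrazole ring closure, each with a path that joins its two ends; all of them start from an N-methylbenzimidoyl azide with a group in the para position. A barrier counts from the minimum at the reactant end of the path; all energies are electronic, at ωB97M-V/def2-TZVP//B3LYP-D3(BJ)/def2-SVP in the gas phase. Eight of ten barriers of the card lie between 13.7 kcal/mol and 13.9 kcal/mol; the median is 13.8 kcal/mol. Tried on its own members, each left out in turn, the median of the others misses the calculated barrier by 0.1 kcal/mol on the mean; 100% of these estimates lie within two kcal/mol. This reaction's own estimate, made without it, is 13.8 kcal/mol. Computed for this reaction itself, the barrier is 13.8 kcal/mol. Among the card's barriers this one lies at the lower edge of the span that holds eight of ten. The estimate came out exactly right, to the tenth; the card's mean error is 0.1 kcal/mol. At the saddle point, N9-N3 measures 2.19 Å to 2.20 Å in eight of ten of the card's reactions, 2.20 Å by the card's estimate and 2.19 Å in the calculation. Judged by how far the bond changes have come, the transition state is early.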